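Student: How high is the barrier for the carbon shift in `[H]/N=C\[CH:7](C)[CH:4](O)[C-:8]=[NH2+:5]>>[H]/N=C\[CH:7](C)/[C:8]([NH2:5])=[CH:4]\O`, and what does the saddle point look like?

Let me begin with what the forecaster could see, and what not. It had the drawn structures of the reactant `[H]/N=C\C(C)C(O)[C-]=[NH2+]` and the product `[H]/N=C\C(C)/C(N)=C\O`, the list of bonds that change, the method and the medium. It had none of the numbers.

From the drawing anyone can read the following. C8 carries a formal negative charge and is drawn with a double bond to N5, which carries the formal positive charge. C8 is bonded to C4. C4 bears the hydroxyl group and is bonded to C7. C7 carries a methyl group and the imine carbon. Between reactant and product C7-C8 forms and C7-C4 breaks. C8-N5 drops to a single bond, and C8-C4 rises to a double bond. The three reacting carbons make a ring of three atoms at the saddle point.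

Now the reasoning. The forecaster reasoned that the reactant is an amino-stabilised carbene written with charges. It thought that the amino donor should dull the appetite of the divalent carbon for the migrating group. The forecaster argued, mistakenly, that the imine on the migrating carbon could spread the partial positive character building there; an imine bound through its carbon is a π acceptor, better suited to spreading negative charge. It reasoned that the hydroxyl group could feed the developing double bond. The product was expected to lie well below the reactant. Weighing these, the forecaster expected a moderate barrier. For the geometry it expected a bridged three-centre arrangement, in which the breaking bond would be stretched and the forming bond would be slightly longer than it. The forecaster held that the stabilised carbene would need the migrating group well displaced, so it guessed a central transition state.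

Then the calculation, geometry to begin with. The saddle point shows C7-C8 at 2.04 Å and C7-C4 at 2.12 Å at the transition state. A note on the electronic quantities: the bond orders are of Wiberg's kind, in the IAO basis and the charges are IAO charges, at B3LYP-D3(BJ)/def2-SVP on the data set's geometries. The calculation gives a bond order of 0.38 for C7-C8 at the transition state and a bond order of 0.39 for C7-C4. The two bonds that change only in order show a bond order of 1.31 for C8-N5 and a bond order of 1.40 for C8-C4. On how much of the change is made: on average the two forming and breaking bonds stand at 48% of their change in bond order.

For the energies a convention is needed: what follows is electronic energy at B3LYP-D3/TZVP in the gas phase wherever nothing else is named, with each barrier counted from the reactant as the data set optimised it on its own. The energies are the RGD1 data set's own, at B3LYP-D3/TZVP; the set assigned the saddle point to this reaction with a trained classifier and reports no path followed from it at a DFT level; bond orders and charges are ours, at B3LYP-D3(BJ)/def2-SVP on the data set's geometries. The calculation gives a barrier of 41.3 kcal/mol in electronic energy at B3LYP-D3/TZVP in the gas phase (above the reactant as the data set optimised it on its own). For the balance of the two sides it gives a reaction energy of -30.8 kcal/mol in electronic energy at B3LYP-D3/TZVP in the gas phase (between the molecules of the two sides, each as the data set optimised it on its own). For the way back it gives a reverse barrier of 72.1 kcal/mol in electronic energy at B3LYP-D3/TZVP in the gas phase (above the product as the data set optimised it on its own).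

Now the verdicts, item by item. On the forming bond: the blind forecast of 2.05 Å for C7-C8 at the transition state came out 0.01 Å too long, which counts as a hit. On the breaking bond: the forecast of 1.95 Å for C7-C4 came out 0.17 Å too short. On the place of the saddle point: the blind forecast that the transition state would be central holds: the transition state is central. On the height of the climb: the blind forecast of 23.0 kcal/mol for the barrier in electronic energy at B3LYP-D3/TZVP in the gas phase (above the reactant as the data set optimised it on its own) came out 18.3 kcal/mol too low.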